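Shown `C1CCN([c:1]2[cH:6][cH:5]c(cc21)C)c1nc(nc2ccccc21)C.[CH3:9]>>n1c(c2c(nc1C)cccc2)N1CCCC2C=C([CH:5][C@@H:6]([C:1]=21)[CH3:9])C`, the forecaster thought at once of the aromatic ring and of what a methyl radical would do to it at C6.

What happens here is an addition of a small carbon radical to a ring carbon of a six-membered aromatic ring.

As drawn, C6 carries a hydrogen in the substrate and lies between C5 and C1, and C1 bears the ring nitrogen. In the product C6 also carries the new methyl group, C5-C6 and C6-C1 are drawn as single bonds, and the unpaired electron is drawn on C5.

The forecaster reasoned that a carbon-carbon sigma bond would be gained at the cost of the ring's aromatic stabilization. It reasoned that the step would therefore release energy, and that the transition state would be early, with the forming bond long. The forecaster expected the spin in the adduct to spread over C1, C5 and the ring carbon para to C6. It thought that spin on C1 would bring some stabilization, and that the twisted nitrogen would limit this help. The forecaster judged the methyl radical nearly neutral, and so it expected polar effects to be small. It judged the radical small as well, and it expected the amine substituent beside C6 to cost little for a perpendicular approach. The forecaster reasoned that dispersion attraction to this large substrate would lower the barrier a little, and that the neighbouring substituent would offset part of that.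

The calculation now takes over. The measure is gas-phase electronic energy, from the isolated molecules. A neural network potential named OrbMol v2 provided both geometries and energies.

For the addition at C6 the computation returns a 6.4 kcal/mol barrier, and the blind guess of 7.0 kcal/mol for the barrier proved 0.6 kcal/mol too high. The step has a reaction energy of -19.8 kcal/mol between the separated, relaxed molecules of both sides. One initial conformer lies behind the barrier.

The geometries come next. The two ring bonds at C6 appear as C5-C6 at 1.38 Å at the path's start and C6-C1 at 1.40 Å at the start of the path. The optimised product has C5-C6 measuring 1.50 Å at the product end of the path and C6-C1 at 1.51 Å at the product end of the path, alongside C6-C9 at 1.55 Å at the product end of the path. Between these two pictures stand C5-C6 at 1.41 Å in the transition state and C6-C1 at 1.42 Å in the transition state. The forming bond itself shows C6-C9 measuring 2.20 Å at the transition state, and the forecast of 2.30 Å for C6-C9 lay 0.10 Å too long. The potential mimics ωB97M-V with def2-TZVPD. A fit to DFT on like steps raised the energy of the separated reactants by four tenths of a kcal/mol.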